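`CO[C:1]1=[C:6](C(F)(F)F)[CH2:2][C:8](=O)[O:4][CH2:3]1>>CO[C:1]([C:6](C(F)(F)F)=[CH2:2])=[CH2:3].O=[C:8]=[O:4]`

`CO[C:1]1=[C:6](O[Si](C)(C)C)[CH2:2][C:8](=O)[O:4][CH2:3]1>>CO[C:1]([C:6](O[Si](C)(C)C)=[CH2:2])=[CH2:3].O=[C:8]=[O:4]`

The pair shown is made of two reactions of a single class: from left to right as drawn, a retro-hetero-Diels-Alder loss of carbon dioxide from a 3,6-dihydro-2-pyranone to a diene each time.

The trifluoromethyl member bears a trifluoromethyl group on C6 where the trimethylsiloxy member bears a trimethylsiloxy group; this is the single change between the two structures. On the left-hand side of each reaction stands one molecule: a six-membered ring with one ring oxygen, one ring carbonyl group and one ring double bond. Its ring runs through C1, C6, C2, C8, O4 and C3 and closes back on C1, with the double bond between C1 and C6, a methoxy group on C1 and the carbonyl group at C8. On the right-hand side of each reaction stand two molecules: carbon dioxide, which holds C8 and O4, and an open-chain diene with methylene ends at C2 and C3. Two bonds of the ring are gone: C2-C8 breaks and C3-O4 breaks. C2-C6 rises to a double bond, C1-C3 rises to a double bond and O4-C8 rises to a double bond, while C6-C1 drops to a single bond. The changed group sits on C6 on each side, an atom of both C2-C6 and C6-C1. The two broken bonds end next to it and further off: C2 is bonded to C6, and C3 is bonded to C1, one atom further along.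

Either member's reaction energy is a difference between the separate, relaxed molecules of the two sides: right-hand side less left-hand side; two reaction energies within 1.0 kcal/mol of each other are too close to call; otherwise the more negative one is named as the lower; gas phase and electronic energy are common to the four reaction energies; structures are not part of the comparison: reactants and products are those optimised at B3LYP-D3(BJ)/def2-SVP for both levels. At B3LYP-D3(BJ)/def2-SVP, -3.2 kcal/mol is computed as the reaction energy of the trifluoromethyl member, -2.1 kcal/mol as that of the trimethylsiloxy member; the trifluoromethyl member's reaction energy is the lower of the two, by 1.1 kcal/mol. Taken at B3LYP-D3(BJ)/def2-TZVP, the reaction energy is -9.2 kcal/mol in the trifluoromethyl member's case and -8.6 kcal/mol in the trimethylsiloxy member's, 0.6 kcal/mol from each other: no lower member is named. The difference, the trimethylsiloxy member's reaction energy less the trifluoromethyl member's, is what a formal exchange would cost or give: the trimethylsiloxy member's reaction forwards together with the trifluoromethyl member's backwards. From B3LYP-D3(BJ)/def2-SVP to B3LYP-D3(BJ)/def2-TZVP, -6.0 kcal/mol is the shift of the trifluoromethyl member's reaction energy and -6.5 kcal/mol that of the trimethylsiloxy member's; the difference between the two changes by 0.5 kcal/mol, from +1.1 kcal/mol to +0.6 kcal/mol. For 387 pairs from 306 reactions of the class, a reaction energy shifts by 6.6 kcal/mol in the median, a difference by 0.3 kcal/mol (sizes only); eight in ten differences change by 0.8 kcal/mol at most; 285 pairs can be ranked at B3LYP-D3(BJ)/def2-SVP, and at B3LYP-D3(BJ)/def2-TZVP the ranking is unchanged in 259, reversed in none and lost, as too close, in 26; this pair is part of that count. If the pair is a new one of this class, the difference at B3LYP-D3(BJ)/def2-SVP is kept as the estimate at B3LYP-D3(BJ)/def2-TZVP, with 0.8 kcal/mol either way covering eight cases out of ten; the lower member stays the lower in 259 of 285 pairs that can be ranked; single reaction energies are shifted at least twice as much, 6.6 kcal/mol against 0.3 kcal/mol in the median; what is measured is the change of level, not the error of either level. The rule, applied to this pair, misses by 0.5 kcal/mol, within the 0.8 kcal/mol allowed; and a ranking is possible at B3LYP-D3(BJ)/def2-SVP (the trifluoromethyl member lower) but not at B3LYP-D3(BJ)/def2-TZVP.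

How often such an estimate holds was counted on some computed cases of the class; for further cases it may hold less often.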